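`Fc1c(F)c(F)c([N:5]=[N+:2]=[N-:1])c(F)c1F.O=C1C[C:8](=[CH2:3])C(=O)O1`

Look at the ring of five reacting atoms at the transition state: N1, N2, N5, C3 and C8. Where do these atoms come from? Here is the reaction as drawn: `Fc1c(F)c(F)c([N:5]=[N+:2]=[N-:1])c(F)c1F.O=C1C[C:8](=[CH2:3])C(=O)O1>>O=C1C[C@:8]2(C(=O)O1)[N:1]=[N:2][N:5](c1c(F)c(F)c(F)c(F)c1F)[CH2:3]2`. Three of them belong to the azide, and N5 is the one that carries the carbon ring with its five fluorine atoms. The other two are the alkene carbons: C3 is the methylene end, and C8 belongs to the ring with the two carbonyl groups. The step drawn here, read from left to right, is a 1,3-dipolar cycloaddition of an azide to an alkene. Which bonds change? Two bonds form, N5-C3 and N1-C8. C3-C8 drops to a single bond. N5-N2 drops to a single bond as well.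

Now for today's questions. How high is the barrier of this step? And when somebody quotes that barrier, which number do they mean? One saddle point can carry several correct numbers, so let us go through them in turn.

First, let us fix our reference: the level is ωB97M-V/def2-TZVP//B3LYP-D3(BJ)/def2-SVP in the gas phase, the energies are given in electronic energy and a barrier is counted from the separated molecules, unless something else is named. From there, the saddle point shows a barrier that comes to 15.5 kcal/mol in electronic energy above the separated molecules at ωB97M-V/def2-TZVP//B3LYP-D3(BJ)/def2-SVP in the gas phase. This is your starting value.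

What happens when you bring in zero-point energy? The calculation now places a barrier that comes to 16.6 kcal/mol in electronic energy with zero-point energy above the separated molecules at ωB97M-V/def2-TZVP//B3LYP-D3(BJ)/def2-SVP in the gas phase on the step. Seen as a shift, going from electronic energy to electronic energy with zero-point energy at B3LYP-D3(BJ)/def2-SVP in the gas phase raises the barrier, counted from the separated molecules, by 1.1 kcal/mol.

Where does enthalpy stand? The enthalpy of activation is the difference in enthalpy between the transition state and the reactants, with zero-point and thermal energy counted in. For this step you get a barrier that comes to 16.2 kcal/mol in enthalpy above the separated molecules at ωB97M-V/def2-TZVP//B3LYP-D3(BJ)/def2-SVP in the gas phase. Going from electronic energy to enthalpy at B3LYP-D3(BJ)/def2-SVP in the gas phase moves the barrier, counted from the separated molecules, by 0.7 kcal/mol: the two values count as about the same.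

And free energy? Here the step shows a barrier that comes to 29.6 kcal/mol in free energy (harmonic, 1 atm) above the separated molecules at ωB97M-V/def2-TZVP//B3LYP-D3(BJ)/def2-SVP in the gas phase. Going from electronic energy to free energy (harmonic, 1 atm) at B3LYP-D3(BJ)/def2-SVP in the gas phase raises the barrier, counted from the separated molecules, by 14.1 kcal/mol.

What about the low modes? Treated after Grimme, they give a barrier that comes to 31.0 kcal/mol in free energy (low modes after Grimme, 1 atm) above the separated molecules at ωB97M-V/def2-TZVP//B3LYP-D3(BJ)/def2-SVP in the gas phase.

Now take the standard state. The harmonic treatment gives a barrier that comes to 27.8 kcal/mol in free energy (harmonic, 1 M) above the separated molecules at ωB97M-V/def2-TZVP//B3LYP-D3(BJ)/def2-SVP in the gas phase. The Grimme treatment gives a barrier that comes to 29.1 kcal/mol in free energy (low modes after Grimme, 1 M) above the separated molecules at ωB97M-V/def2-TZVP//B3LYP-D3(BJ)/def2-SVP in the gas phase.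

Where does the step lead? The path shows a -14.6 kcal/mol reaction energy in electronic energy between the minima at the two ends of the path at B3LYP-D3(BJ)/def2-SVP in the gas phase. It also shows a -20.1 kcal/mol reaction energy in electronic energy between the minima at the two ends of the path at ωB97M-V/def2-TZVP//B3LYP-D3(BJ)/def2-SVP in the gas phase.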